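`OC[C@@H:7]1[O:3][CH2:5][CH2:9]1`

The bonds to be made and broken lie among C7, O3, C5 and C9 in the reaction `OC[C@@H:7]1[O:3][CH2:5][CH2:9]1>>[CH2:5]=[CH2:9].OC[CH:7]=[O:3]`. A class here gathers steps in which the same bonds change; in this step a carbon-carbon bond breaks, a carbon-oxygen bond breaks, a carbon-carbon single bond becomes a double bond and a carbon-oxygen single bond becomes a double bond; its fellow members are steps that start from one molecule, from two public data sets, recomputed here. The class takes in which changing bonds share an atom and leaves out all else in a structure; in size the members go up to 9 non-hydrogen atoms. The reactant `OC[C@H:7]1[CH2:9][CH2:5][O:3]1` is an oxetane, a four-membered ring of one oxygen and three carbons. O3 is the ring oxygen, bonded to C5 and C7; C9 is bonded to C5 and C7 as well. C5 and C9 are methylene carbons with two hydrogens each. C7 is the one substituted ring carbon: it bears one hydrogen and a hydroxymethyl group, and it is the stereocentre of the molecule. Every bond of the ring takes part. C7-C9 breaks and C5-O3 breaks, and these two bonds stand opposite each other in the ring. C9-C5 rises to a double bond and C7-O3 rises to a double bond, and this second pair stands opposite each other as well. One molecule gives two. The new double bond between C5 and C9 makes ethene `C=C`. The new double bond between C7 and O3 makes the aldehyde group of glycolaldehyde `[O:3]=[CH:7]CO`, and C7, now bearing one hydrogen and the hydroxymethyl group, is a stereocentre no longer. In this class one molecule passes through the saddle point; its barriers here are measured from the minimum at the reactant end of the path, at B3LYP-D3(BJ)/def2-SVP, on that level's own geometries and harmonic frequencies, the gas ideal at 1 atm, 298.15 K. From electronic to Gibbs free energy a barrier adds three changes: zero-point energy, thermal enthalpy, and entropy times minus the temperature. This step's barrier: 63.7 kcal/mol in electronic energy, 59.5 kcal/mol in free energy; the correction is -4.2 kcal/mol. The entropy term alone comes to -0.8 kcal/mol: a single molecule keeps its translation and nearly all its rotation on the way to the saddle point. Over 90 counted steps of the class: a median correction of -3.5 kcal/mol, -4.6 kcal/mol to -2.7 kcal/mol for four in five; this step's correction lies inside that range. The rule to carry over: electronic barrier less 3.5 kcal/mol gives the barrier in free energy, within 1.1 kcal/mol for at least four in five counted steps. Here: 63.7 kcal/mol less 3.5 kcal/mol leaves 60.2 kcal/mol, against 59.5 kcal/mol computed: 0.7 kcal/mol apart, inside the margin.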